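I begin with what the forecaster could see: the structures, the bonds that change, the level, the medium and the question. What it could not see was any number from the calculation. I start from the same place, the drawing: `Fc1ccc([C:9]#[N+:4][CH2-:2])cc1.C/[CH:3]=[CH:7]\CC#N>>C[C@@H:3]1[CH2:2][N:4]=[C:9](c2ccc(F)cc2)[C@@H:7]1CC#N`. The step drawn here, read from left to right, is a 1,3-dipolar cycloaddition of a nitrile ylide to an alkene. Partner A is `[CH2-:2][N+:4]#[C:9]c1ccc(F)cc1`, which bears C2, N4 and C9, and partner B is `C/[CH:3]=[CH:7]\CC#N`, which bears C3 and C7.

I read the drawing step by step. C2 is the methylene end and carries the formal minus charge. N4 sits in the middle and carries the formal plus charge. C9 is the other end and bears the fluorophenyl ring. In the other molecule, C3 carries a methyl group and C7 carries a cyanomethyl group. Two bonds form, C9-C7 and C2-C3. The double bond between C3 and C7 drops to a single bond, and the triple bond between N4 and C9 drops to a double bond. The product holds a five-membered ring. That much is settled by the structures alone.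

Now the forecast, in brief. The forecaster pictured C2 as a carbanion-like end reaching toward C3. It reasoned that C9 would be the electrophilic end of the dipole (probably a mistake, as that carbon is usually the nucleophilic end of such a nitrile ylide) and would close onto C7 later. C2-C3 should therefore be the shorter forming bond at the saddle point, and C9-C7 should be the longer one. The forecaster expected both bonds to be still longer than the final single bonds. It concluded that the transition state would lie early on the path. For the barrier, the forecaster thought the dipole would be very reactive. It reasoned that the dipole would have to bend at N4, and that the alkene would have to pyramidalize. The forecaster concluded with one estimate for the barrier.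

I leave the forecast there and turn to the calculation. My first check is the saddle point itself. The optimised structure has a single imaginary frequency of 342i cm-1. The path has a single stage.

Next I want the distances, one bond at a time. I start with the bond that joins C9 to C7. The saddle point has C9-C7 measuring 2.41 Å at the transition state. The forecast of 2.55 Å for C9-C7 was 0.14 Å too long, which counts as a hit. I move on to the bond that joins C2 to C3. Here the optimised structure has C2-C3 measuring 2.46 Å. The forecast of 2.25 Å for C2-C3 was 0.21 Å too short. For scale I need the finished bonds. The path ends with C9-C7 measuring 1.53 Å at the product end of the path and C2-C3 measuring 1.55 Å. I also look at the motion across the saddle point. C9-C7 makes up 29% of the stretching of the two forming bonds in the imaginary mode, and C2-C3 makes up 71% of the stretching of the two forming bonds in the imaginary mode.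

Distances alone leave one question open: how far have the bonds come? I need a measure for that. Charges are IAO charges and bond orders are Wiberg bond orders in the IAO basis, at B3LYP-D3(BJ)/def2-SVP. The saddle point carries C9-C7 with a bond order of 0.23 at the transition state and C2-C3 with a bond order of 0.25. Two bonds of the old frame belong in the same reading, with C7-C3 with a bond order of 1.65 and C2-N4 with a bond order of 1.44. I convert the forming bonds into progress. C9-C7 stands at 23% of its change in bond order, and C2-C3 stands at 25% of its change in bond order. On average the two forming bonds stand at 24% of their change in bond order. C2-C3 and C9-C7 are about equally far along at the transition state, with a synchronicity of 0.95 at the transition state. The blind forecast that the transition state would be early holds: the saddle point is early.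

Now I follow the electrons between the two molecules. Partner A has given up 0.12 e of charge at the transition state, and partner B has taken up 0.12 e of charge at the transition state. The frontier orbitals give the two possible directions of donation. The gap from the HOMO of partner B to the LUMO of partner A at B3LYP-D3(BJ)/def2-SVP, 5.8 eV, is larger than the gap from the HOMO of partner A to the LUMO of partner B at B3LYP-D3(BJ)/def2-SVP, 5.3 eV.

Only the energies remain, so I fix the convention now. Unless something else is named, barriers are counted from the separated molecules and given in electronic energy, in the gas phase, at ωB97M-V/def2-TZVP//B3LYP-D3(BJ)/def2-SVP. The whole step comes with a reaction energy that comes to -77.5 kcal/mol between the separate, relaxed molecules of the two sides, in electronic energy at ωB97M-V/def2-TZVP//B3LYP-D3(BJ)/def2-SVP in the gas phase. What does it cost to reach the saddle point? I split that into two parts, the price of distorting each molecule and the attraction between them. The electronic distortion energy of partner A at B3LYP-D3(BJ)/def2-SVP in the gas phase, 12.5 kcal/mol, is larger than that of partner B, 5.8 kcal/mol. Against that stands an electronic interaction energy of -16.3 kcal/mol between the two distorted partners at the transition state at B3LYP-D3(BJ)/def2-SVP in the gas phase. The 12.5 kcal/mol of electronic energy to distort partner A, the 5.8 kcal/mol of electronic energy to distort partner B and the electronic interaction energy of -16.3 kcal/mol between them add up to the barrier of 2.0 kcal/mol in electronic energy above the separated molecules at B3LYP-D3(BJ)/def2-SVP in the gas phase. One more comparison finishes the job, the same geometries under other methods. With the saddle point and the minima on both sides kept as optimised at B3LYP-D3(BJ)/def2-SVP, the barrier in electronic energy above the separated molecules in the gas phase comes to 2.0 kcal/mol at B3LYP-D3(BJ)/def2-SVP, 4.3 kcal/mol at B3LYP-D3(BJ)/def2-TZVP, 5.8 kcal/mol at ωB97X-D/6-311+G(d,p) and 5.7 kcal/mol at ωB97M-V/def2-TZVP. The blind forecast of 11.0 kcal/mol for the barrier in electronic energy above the separated molecules at ωB97M-V/def2-TZVP//B3LYP-D3(BJ)/def2-SVP in the gas phase was 5.3 kcal/mol too high.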